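Notes to self on the propene ring expansion. The forecaster could see the drawn structures, the list of bonds that change, and the level and medium that were asked for. It could see no energy, no length and no bond order from the calculation.

What the drawing gives: partner A is `O=[C:6]1CN[C:1]1=O`, which bears C1 and C6, and partner B is `[CH2:9]=[CH:3]C`, which bears C3 and C9. Partner A is a four-membered ring in which C1 is the amide carbonyl carbon and C6 the ketone carbonyl carbon, bonded directly to one another. Partner B carries a methyl group on C3, and C9 is its methylene end. C3-C1 forms, C9-C6 forms, C1-C6 breaks, and the product is the six-membered ring `CC1CC(=O)CNC1=O`.

The forecast, briefly. The forecaster reasoned that joining a sigma bond and a pi bond in one motion is electronically disfavoured, so that the barrier should lie above that of an ordinary cycloaddition. It reasoned that opening the small ring and making two new carbon-carbon bonds would temper this. For C1-C6 the forecaster expected a marked stretch before the new bonds could take over. The forecaster thought that the ketone carbon would be the more electrophilic site and the methylene end the more nucleophilic one. It reasoned that the methyl group would support positive character on C3, so that C3-C1 should still be long at the transition state. On position, the forecaster judged that the energy release would pull the structure toward the reactant side, and it thought that the disfavoured character would push it the other way. The guess was therefore a central transition state.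

Now the calculation, geometry to begin with. At the saddle point the reacting atoms form a ring of four atoms, and the optimised structure has C3-C1 measuring 2.34 Å at the transition state. The forecast of 2.30 Å for C3-C1 came out 0.04 Å too short, which counts as a hit. The ring bond of partner A starts with C1-C6 measuring 1.57 Å at the reactant end of the path, and at the saddle point the structure shows C1-C6 measuring 1.87 Å at the transition state. For this bond, the forecast of 2.05 Å for C1-C6 came out 0.18 Å too long. The remaining contact is C9-C6: C9-C6 at the transition state, 1.76 Å, is shorter than C3-C1, 2.34 Å.

Energies next, and a convention to fix beforehand: energies are given in electronic energy at ωB97M-V/def2-TZVP//B3LYP-D3(BJ)/def2-SVP in the gas phase, unless something else is named, and a barrier is counted from the complex of the two partners. The climb is split at the geometry level into 32.8 kcal/mol of electronic energy to distort partner A into its transition-state shape at B3LYP-D3(BJ)/def2-SVP in the gas phase and 11.0 kcal/mol of electronic energy to distort partner B into its transition-state shape at B3LYP-D3(BJ)/def2-SVP in the gas phase. Against that stands an electronic interaction energy of -5.0 kcal/mol between the two distorted partners at the transition state at B3LYP-D3(BJ)/def2-SVP in the gas phase. Across the three functionals, keeping the structures of the saddle point and of the minima on both sides as B3LYP-D3(BJ)/def2-SVP gave them, the barrier in electronic energy above the complex of the two partners in the gas phase is 45.8 kcal/mol at B3LYP-D3(BJ)/def2-SVP, 46.6 kcal/mol at M06-2X/def2-TZVP and 47.4 kcal/mol at ωB97M-V/def2-TZVP. The blind forecast of 38.0 kcal/mol for the barrier in electronic energy above the complex of the two partners at ωB97M-V/def2-TZVP//B3LYP-D3(BJ)/def2-SVP in the gas phase came out 9.4 kcal/mol too low.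

Then how far each bond has come. A note on definitions: the charges are IAO charges and the bond orders are of Wiberg's kind, in the IAO basis, at B3LYP-D3(BJ)/def2-SVP. In these terms C9-C6 has covered 62% of the way to its product bond order at the transition state, while C3-C1 has covered 16% of the way to its product bond order. For the ring bond, C1-C6 has covered 40% of the way to its product bond order. The overall figure: on average the three forming and breaking bonds stand at 39% of their change in bond order. As to where the saddle point lies on the path, the blind forecast that the transition state would be central does not hold: this is an early transition state.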